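The drawing comes first: `C1CC[C@@H]2[C@](C=1C)(C)CC[C@](C[C@@H]1[C@](C=C(OC)C1=O)([OH:5])C(OC)=O)([C@@H]2C)C.CN(C)c1cc[n+:4]([C:2](C)=O)cc1.[O-:8]C(=O)C>>C1(OC)=C[C@@]([O:5][C:2](=O)C)(C(OC)=O)[C@@H](C[C@@]2(C)CC[C@@]3(C)[C@H]([C@H]2C)CCC=C3C)C1=O.[OH:8]C(C)=O.N(C)(c1cc[n:4]cc1)C`. On the left stand three partners: the substrate, whose hydroxyl group O5-H5 stands on a ring carbon that also bears the ester group; the acetyl dimethylaminopyridinium, a cation with its acetyl carbon C2 bonded to the ring nitrogen N4; and the acetate, with its negative charge on O8. On the right, O5 carries the acetyl group, O8 carries the former H5 as acetic acid, and N4 is the neutral ring nitrogen of the dimethylaminopyridine. So O5-C2 forms and H5-O8 forms, while C2-N4 breaks and O5-H5 breaks. The drawing shows an acyl transfer from an acyl pyridinium ion to an alcohol, with a carboxylate taking the proton.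

What would one have to know to price this step? The forecaster had the drawings, the changing bonds, the method and what was asked, but no number. The forecaster pictured a tightly bound ion pair of acetate and cation, strongly stabilised in the gas phase. It reasoned that charge separation would go unrewarded there, and that the transition state should stay compact. It thought the pyridinium would be a very good electrophile and a good leaving group, while the dimethylamino group should soften its reactivity somewhat. It expected the hydroxyl oxygen to be less nucleophilic next to the ester group. The forecaster judged that the fully substituted ring carbon and the side chain would obstruct the approach to C2. It concluded that this cost and the lost ion-pair attraction should set the barrier.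

And the proton? The forecaster reasoned that acetate would be a much weaker base than an alkoxide, and that proton transfer could not go far beyond bond formation. It expected the hydroxyl to become strongly acidic as O5 bonds to C2, with H5 shifting toward O8. The forecaster pictured H5 at the saddle point between the two oxygens, with the two distances alike. It assumed that the alcohol would retain a small hold on the proton, which should leave O5-H5 slightly the shorter.

The origin of geometries and energies is OrbMol v2, which is a neural network potential. The potential mimics ωB97M-V with def2-TZVPD. Each electronic energy carries a correction from a small network taught on related steps at the potential's target DFT level. Gas-phase electronic energy is meant, counted from the minimum on the reactant side; at the reactant end the molecules lie together as one complex.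

What is the barrier? The computation shows an activation barrier of 7.8 kcal/mol. The blind guess of 14.0 kcal/mol for the barrier was 6.2 kcal/mol too high. How does the energy of the products compare? The step carries an energy of reaction of -11.1 kcal/mol from start to end of the path, where the products stay together as one complex. The start is one located arrangement of the partners, in one conformer, which need not be the lowest.

Which numbers describe the carbon at the centre of the transfer? For C2 and N4, the optimised structures have a C2-N4 separation of 1.47 Å at the reactant end of the path and C2-N4 at 1.52 Å in the transition state. For O5 and C2, the computed structures show an O5-C2 length of 2.04 Å in the transition structure and O5-C2 at 1.36 Å at the path's product end. A second measure is wanted. Bond orders are Wiberg values, by GFN2-xTB. Around C2 the calculation records O5-C2 with a bond order of 0.30 in the transition structure and C2-N4 with a bond order of 0.84.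

That leaves the proton: where does H5 stand between O5 and O8? Its two bonds carry O5-H5 with a bond order of 0.23 and H5-O8 with a bond order of 0.61. The hydroxyl bond shows O5-H5 at 1.01 Å at the path's reactant end and O5-H5 at 1.39 Å at the transition state. The forecast of 1.20 Å for O5-H5 came out 0.19 Å too short. For the bond at O8, the computation yields H5-O8 measuring 0.98 Å at the product end and H5-O8 at 1.08 Å at the transition state. The forecast of 1.22 Å for H5-O8 lay 0.14 Å too long. Zero-point energy is left out of the electronic energies, while a hydrogen moves in this step. At the end of this path the pyridine has left the carbon; a shallow tetrahedral adduct on the way is not ruled out at the reference level.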